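I start where the forecaster started. The forecaster pictured a dipole closing onto a triple bond in a single act. I write down what I have: `C=C/[CH:2]=[N+:6](\C)[CH2-:5].C[C:4]#[CH:7]>>C=C[C@@H:2]1[N:6](C)[CH2:5][CH:7]=[C:4]1C`. To fix names, partner A is `C=C/[CH:2]=[N+:6](/[CH2-:5])C`, which bears C2, C5 and N6, and partner B is `[CH:7]#[C:4]C`, which bears C4 and C7. I read the drawing. C2 and C5 flank N6, which carries the formal positive charge. C5 is a methylene end with the formal negative charge. C2 carries a vinyl group. On the alkyne, C4 bears the methyl group and C7 bears a hydrogen. C2-C4 forms and C5-C7 forms. C4-C7 drops to a double bond, and C2-N6 drops to a single bond. The product holds a five-membered ring.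

Now the forecaster's lengths. The forecaster reasoned that C5 is the open and most nucleophilic end of the dipole. It reasoned that the vinyl group on C2 would spread out that carbon's share of the negative charge. The methyl group on C4 should hold that side back as well. The forecaster therefore expected C5-C7 to be the shorter contact and C2-C4 the longer one at the saddle point.

Then its barrier. The forecaster judged the alkyne to be unactivated, so it expected only a moderate orbital match with the dipole. It thought the electronic cost alone would be small. It expected that joining two molecules into one ordered arrangement would cost entropy, and that this would push the free-energy barrier up.

Then the position of the saddle point. The forecaster reasoned that two pi bonds would be traded for two sigma bonds, so the step should release much free energy. It inferred that the saddle point should come early, with both new contacts still long.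

That is the whole forecast. I move to the calculation, geometry to begin with. I commit to one bond at a time. The optimised saddle point has C2-C4 measuring 2.61 Å at the transition state. On that contact, the forecast of 2.45 Å for C2-C4 was 0.16 Å too short. The other contact comes next, and the same structure shows C5-C7 measuring 2.33 Å. The forecast of 2.25 Å for C5-C7 was 0.08 Å too short, which counts as a hit. The reacting atoms form a ring of five at this point, and the path runs in one stage.

How far have the bonds come? I need a definition here: charges are IAO charges and bond orders are Wiberg bond orders in the IAO basis, at B3LYP-D3(BJ)/def2-SVP. With that fixed, C2-C4 has made 16% of its change in bond order at the transition state, and C5-C7 has made 25% of its change in bond order. Across the pair, the two forming bonds have made 20% of their change in bond order on average. As to where the saddle point lies, the blind forecast that the transition state would be early holds: the transition state is early.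

Now energies. I set the convention once: the level is B3LYP-D3(BJ)/def2-TZVP//B3LYP-D3(BJ)/def2-SVP in the gas phase and the energies are given in free energy (harmonic, 1 M), unless something else is named; a barrier is counted from the separated molecules. The overall change comes out as a reaction energy of -55.0 kcal/mol in free energy (harmonic, 1 M) between the separate, relaxed molecules of the two sides at B3LYP-D3(BJ)/def2-TZVP//B3LYP-D3(BJ)/def2-SVP in the gas phase. What remains is the climb. The calculation finds a barrier of 12.8 kcal/mol in free energy (harmonic, 1 M) above the separated molecules at B3LYP-D3(BJ)/def2-TZVP//B3LYP-D3(BJ)/def2-SVP in the gas phase. Against this number, the blind forecast of 19.0 kcal/mol for the barrier in free energy (harmonic, 1 M) above the separated molecules at B3LYP-D3(BJ)/def2-TZVP//B3LYP-D3(BJ)/def2-SVP in the gas phase was 6.2 kcal/mol too high. For steps of this kind the more reliable ωB97M-V/def2-TZVP puts the reaction energy about 11 kcal/mol lower than B3LYP-D3(BJ)/def2-TZVP does, which would make it about -66 kcal/mol in free energy for this step.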